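`C[n:3]1[n:6][n:4][c:2](-c2cccc(C(F)(F)F)c2)[n:9]1`

Bonds to track: C2-N4, N3-N6, C2-N9 and N6-N4, all labelled in `C[n:3]1[n:6][n:4][c:2](-c2cccc(C(F)(F)F)c2)[n:9]1>>C[N-:3][N+:9]#[C:2]c1cccc(C(F)(F)F)c1.[N:6]#[N:4]`. As drawn, from left to right, this step is a loss of dinitrogen from a 2,5-disubstituted tetrazole to a nitrile imine.

The reactant is a single five-membered ring of four nitrogens and one carbon, walked round as N3, N6, N4, C2, N9 and back to N3. C2 is the lone ring carbon. It carries a phenyl ring, and that phenyl ring carries a trifluoromethyl group meta to the bond to C2. N3 carries a methyl group. N4, N6 and N9 carry no substituent, and the drawing puts no formal charge on any ring atom. The two substituted ring atoms, C2 and N3, are both bonded to N9, which stands between them. On the other side of the ring, N6 and N4 make up the link between the same two atoms.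

Two ring bonds break: C2-N4 and N3-N6. No bond forms between atoms that were apart in the reactant. N6 and N4 leave as dinitrogen, a separate molecule, and N6-N4 is drawn there as a triple bond. The rest is an open chain. C2-N9 is drawn in it as a triple bond, with the positive formal charge on N9. C2 now bears the phenyl ring and that triple bond; N3 bears the methyl group, its bond to N9 and the negative formal charge.

Barriers from the minimum at the reactant end of the path, in electronic energy, in the gas phase, on geometries optimised at B3LYP-D3(BJ)/def2-SVP. This step's barrier is 44.6 kcal/mol at B3LYP-D3(BJ)/def2-SVP and 41.0 kcal/mol at B3LYP-D3(BJ)/def2-TZVP: it moves by -3.6 kcal/mol. Of its class 59 steps are computed alike: for them that move has a median of -3.4 kcal/mol, and eight of ten lie between -3.7 kcal/mol and -3.3 kcal/mol: this step lies inside that span. A next step of this class computed alike: its barrier at B3LYP-D3(BJ)/def2-SVP plus the class's median, give or take 0.3 kcal/mol, is what to expect at B3LYP-D3(BJ)/def2-TZVP: it held in eight of ten or more of these steps. For this step the sum is 41.2 kcal/mol and the barrier at B3LYP-D3(BJ)/def2-TZVP 41.0 kcal/mol: 0.2 kcal/mol apart, within the allowance; without the median added the miss is 3.6 kcal/mol; this step is one of the 59 steps counted.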